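In `N#Cc1cccc([C:5](=[S:2])[O:4][c:9]2ccccc2)c1`, two heteroatoms stand on C5: S2, drawn with a double bond, and O4, drawn with a single bond. C5 also bears a benzene ring with a cyano group meta to it, and O4 carries an unsubstituted phenyl ring through its ring carbon C9. The step as drawn is `N#Cc1cccc([C:5](=[S:2])[O:4][c:9]2ccccc2)c1>>N#Cc1cccc([C:5]([S:2][c:9]2ccccc2)=[O:4])c1`. As drawn, from left to right, this step is a 1,3 shift of an aryl group from oxygen to sulfur in O-aryl thiono compounds. C9-S2 forms and C9-O4 breaks. In the drawing, O4-C5 rises to a double bond and C5-S2 drops to a single bond. Several questions stay open. How far from O4 and S2 does C9 stand at the saddle point? How far has each bond come there? How is charge shared between O4 and S2? How high is the climb, and where does the step end?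

The charges are IAO charges and the bond orders are of Wiberg's kind, in the IAO basis, at B3LYP-D3(BJ)/def2-SVP. The optimised saddle point has 2.30 Å for C9-S2 and 1.89 Å for C9-O4 at the transition state. The two ends of the path supply the reference, with C9-O4 at 1.39 Å at the reactant end of the path and C9-S2 at 1.78 Å at the product end of the path. At the saddle point the calculation finds a bond order of 0.52 for C9-S2 at the transition state and a bond order of 0.41 for C9-O4. C9-S2 stands at 51% of its change in bond order, and C9-O4 stands at 56% of its change in bond order. At the transition state, C9-O4 and C9-S2 are about equally far along. The two bonds to C5 show a bond order of 1.46 for O4-C5 at the transition state and a bond order of 1.36 for C5-S2. The transition state is central, with a synchronicity of 0.95 at the transition state. The path has a single stage.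

On the charge question, O4 has a charge of -0.28 e on O4 at the reactant end of the path, set beside a charge of -0.37 e on O4 at the transition state. S2 has a charge of -0.13 e on S2 at the reactant end of the path, set beside a charge of -0.04 e on S2 at the transition state.

That leaves the energies. The level is ωB97M-V/def2-TZVP//B3LYP-D3(BJ)/def2-SVP in the gas phase, the energies are given in enthalpy and a barrier is counted from the reactant at its lowest located minimum, unless something else is named. The climb to the saddle point comes out as a 42.3 kcal/mol barrier at ωB97M-V/def2-TZVP//B3LYP-D3(BJ)/def2-SVP in the gas phase, in enthalpy, above the reactant at its lowest located minimum. The step ends with a reaction energy of -10.9 kcal/mol at ωB97M-V/def2-TZVP//B3LYP-D3(BJ)/def2-SVP in the gas phase, in enthalpy, between the reactant and the product, each at its lowest located minimum.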